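What happens along the path of this reaction, and where is its barrier: `C[N+:7](=[CH2:9])[N-:8]C(=O)C(F)(F)F.C[C:3]#[C:4]C(F)F>>C[N:7]1[CH2:9][C:4](C(F)F)=[C:3](C)[N:8]1C(=O)C(F)(F)F`?

Good question, and the place to begin is the bonds. Two bonds have to be made: C9-C4 forms, and N8-C3 forms. The drawing shows no bond broken outright, yet two others change. C9-N7 drops to a single bond. C4-C3, drawn triple in the alkyne, is drawn double in the ring.

Now read the two partners atom by atom. In the azomethine imine, N7 carries a methyl group and a formal positive charge, and it is double-bonded to the methylene carbon C9. N7 is also joined to N8, which carries a formal negative charge and the trifluoroacetyl group. So C9, N7 and N8 make a chain of three atoms, with C9 and N8 at its two ends. In the alkyne, C3 carries a methyl group and C4 a difluoromethyl group, and the triple bond joins the two. Read across the arrow, C9 ends up on C4, the carbon with the difluoromethyl group, and N8 ends up on C3, the carbon with the methyl group. The formal charges on N7 and N8 are gone in the drawn product. N7 keeps its methyl group, and N8 keeps its trifluoroacetyl group. The product is drawn with a five-membered ring of two nitrogens and three carbons.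

As drawn, from left to right, this step is a 1,3-dipolar cycloaddition of an azomethine imine to an alkyne.

We need two conventions to walk the path. For all that comes, energies are given in electronic energy at B3LYP-D3(BJ)/def2-SVP in the gas phase and a barrier is counted from the complex of the two partners, unless something else is named. Likewise, by bond order is meant the Wiberg bond order in the IAO basis, by charge the IAO charge.

Now follow the path, with your eye on C9 and C4 and on N8 and C3. 24% of the way along the stretch of the path in which the bonds change, the electronic energy at B3LYP-D3(BJ)/def2-SVP in the gas phase lies 7.9 kcal/mol above the complex of the two partners; C9-C4 measures 2.33 Å (bond order 0.21), N8-C3 measures 2.43 Å (0.16).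

Where does the transition state lie? The transition state is reached at 30% of the stretch of the path in which the bonds change.

How high is the barrier? The climb comes out as a barrier of 8.1 kcal/mol in electronic energy above the complex of the two partners at B3LYP-D3(BJ)/def2-SVP in the gas phase, with a barrier of 10.2 kcal/mol in electronic energy above the complex of the two partners at ωB97M-V/def2-TZVP//B3LYP-D3(BJ)/def2-SVP in the gas phase beside it.

How far have the two forming bonds come at the transition state? Early or late is judged here by the bond orders: on average the two forming bonds have come 23% of their way at the transition state (early under 40%, late over 60%), which makes it early; the place on the way, in per cent of the stretch, is a second measure.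

The path has a single stage.

Then look again at the same pairs of atoms, C9 with C4 and N8 with C3. 96% of the way along the stretch of the path in which the bonds change, the electronic energy at B3LYP-D3(BJ)/def2-SVP in the gas phase lies 42.0 kcal/mol below the complex of the two partners; C9-C4 measures 1.53 Å (bond order 0.97), N8-C3 measures 1.54 Å (0.93).

From the point at 96% of that stretch the energy has 19.3 kcal/mol yet to fall to the minimum at the product end of the path. The calculation gives a -61.3 kcal/mol reaction energy in electronic energy between the minima at the two ends of the path at B3LYP-D3(BJ)/def2-SVP in the gas phase.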